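In `N#[C:9][CH2:7][C:8](N)(N)[NH2:6]` the carbon C8 carries three amino groups, one of them with the nitrogen N6, and a methylene group, C7. On the other side, C7 holds the cyano carbon C9. The atoms N6, C8, C7 and C9 therefore lie along one chain, with N6 and C9 at its two ends.

What has to happen to reach `N[C:8](N)=[CH2:7]` and `N#[C:9][NH2:6]`? The cyano group leaves the methylene carbon and ends up on the amino nitrogen. C7-C9 breaks, C8-N6 breaks, and N6-C9 forms. In the drawn structures C8-C7 rises to a double bond, and the two remaining amino groups stay on C8.

What shape does the saddle point take? The reacting atoms N6, C8, C7 and C9 form a ring of four atoms there.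

On which structures do the energies rest? The saddle point and the minima on both sides of it were optimised at B3LYP-D3(BJ)/def2-SVP in the gas phase. Every other level enters as a single point on those geometries. The convention is this: unless something else is named, an energy here is an electronic energy at B3LYP-D3(BJ)/def2-SVP in the gas phase, and a barrier is counted from the minimum at the reactant end of the path.

How high is the barrier at each of the four levels? On the geometries optimised at B3LYP-D3(BJ)/def2-SVP, the saddle point's and those of the minima on both sides, the barrier in electronic energy above the minimum at the reactant end of the path in the gas phase comes to 58.2 kcal/mol at B3LYP-D3(BJ)/def2-SVP, 58.5 kcal/mol at B3LYP/def2-SVP, 66.0 kcal/mol at M06-2X/def2-TZVP and 64.4 kcal/mol at ωB97M-V/def2-TZVP.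

What does the step cost or return between its two end minima? At the geometry's own level the calculation finds a reaction energy in electronic energy between the minima at the two ends of the path at B3LYP-D3(BJ)/def2-SVP in the gas phase that comes to 10.0 kcal/mol. Next stands a reaction energy in electronic energy between the minima at the two ends of the path at B3LYP/def2-SVP//B3LYP-D3(BJ)/def2-SVP in the gas phase that comes to 8.6 kcal/mol. The third level yields a reaction energy in electronic energy between the minima at the two ends of the path at M06-2X/def2-TZVP//B3LYP-D3(BJ)/def2-SVP in the gas phase that comes to 13.9 kcal/mol. The fourth level has a reaction energy in electronic energy between the minima at the two ends of the path at ωB97M-V/def2-TZVP//B3LYP-D3(BJ)/def2-SVP in the gas phase that comes to 14.9 kcal/mol.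

How far does each of the other levels stand from the geometry's own level in the barrier? Set against B3LYP-D3(BJ)/def2-SVP, B3LYP/def2-SVP//B3LYP-D3(BJ)/def2-SVP moves the barrier, counted from the minimum at the reactant end of the path, by 0.4 kcal/mol, which counts as about the same, both in electronic energy in the gas phase. Set against B3LYP-D3(BJ)/def2-SVP, M06-2X/def2-TZVP//B3LYP-D3(BJ)/def2-SVP raises the barrier, counted from the minimum at the reactant end of the path, by 7.8 kcal/mol, both in electronic energy in the gas phase. Set against B3LYP-D3(BJ)/def2-SVP, ωB97M-V/def2-TZVP//B3LYP-D3(BJ)/def2-SVP raises the barrier, counted from the minimum at the reactant end of the path, by 6.2 kcal/mol, both in electronic energy in the gas phase.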